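On seeing `COC(=O)[C:6]1=[C:7]([N+](=O)[O-])[C@H:1]2O[C@@H:9]1[CH:3]=[CH:5]2>>COC(=O)[c:6]1[c:7]([N+](=O)[O-])[cH:1]o[cH:9]1.[CH:5]#[CH:3]`, the forecaster thought first of the furan ring that would emerge.

As drawn, from left to right, this step is a retro-Diels-Alder loss of an alkyne from a 7-oxanorbornadiene to a furan.

What do the structures themselves show? The reactant is a bicyclic frame whose bridgehead carbons, C1 and C9, are linked by three bridges: the ring oxygen, the pair C7 and C6, and the pair C5 and C3. C7 bears the nitro group and C6 bears the ester group. C1-C5 breaks and C9-C3 breaks, which sets free the unit of C3 and C5 as acetylene. The remaining five-membered ring, with its oxygen between C1 and C9, is the furan.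

How high should the climb be? The forecaster reasoned that the new furan ring would be the main driving force. It argued that this gain must pay for two cut carbon-carbon bonds. It reasoned as well that acetylene would be a poor leaving fragment. The forecaster concluded that these costs and that gain would fix the barrier.

What should the two breaking bonds look like? The forecaster assumed one concerted and nearly synchronous event, since the two bonds are equivalent by ring topology. The forecaster reasoned that the nitro group on C7 would be the stronger acceptor next to C1. It inferred that C1-C5 should be slightly more advanced in breaking than C9-C3, and that C1-C5 should be the longer of the two at the saddle point.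

And where on the path should the saddle point lie? The forecaster reasoned that the step should be endothermic in electronic energy. It concluded that the transition state should therefore resemble the products more than the reactant, and that it should be late.

Now to the calculation, and to the height of the climb. Barriers are counted from the minimum at the reactant end of the path; unless something else is named they are given in electronic energy, in the gas phase, at ωB97M-V/def2-TZVP//B3LYP-D3(BJ)/def2-SVP. The height is worked out with several methods on one set of structures. The barrier in electronic energy above the minimum at the reactant end of the path in the gas phase, always with the saddle point and the minima on both sides as optimised at B3LYP-D3(BJ)/def2-SVP, comes to 36.4 kcal/mol at B3LYP-D3(BJ)/def2-SVP, 38.8 kcal/mol at B3LYP/6-31G(d), 38.4 kcal/mol at B3LYP-D3(BJ)/6-31G(d), 37.2 kcal/mol at M06-2X/def2-TZVP and 41.0 kcal/mol at ωB97M-V/def2-TZVP. The blind forecast of 37.0 kcal/mol for the barrier in electronic energy above the minimum at the reactant end of the path at ωB97M-V/def2-TZVP//B3LYP-D3(BJ)/def2-SVP in the gas phase came out 4.0 kcal/mol too low.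

What of the step as a whole? It carries a reaction energy of 12.9 kcal/mol in electronic energy between the minima at the two ends of the path at ωB97M-V/def2-TZVP//B3LYP-D3(BJ)/def2-SVP in the gas phase. The path has a single stage.

The two breaking bonds come next. The frame holds C1-C5 measuring 1.55 Å at the reactant end of the path and C9-C3 measuring 1.55 Å. The stretched frame shows C1-C5 measuring 2.10 Å at the transition state, and the forecast of 2.20 Å for C1-C5 came out 0.10 Å too long, which counts as a hit. The partner bond comes in as C9-C3 measuring 2.19 Å. The forecast of 2.12 Å for C9-C3 came out 0.07 Å too short, which counts as a hit.

The next measure is the bond order, beside the charge. The bond orders are of Wiberg's kind, in the IAO basis and the charges are IAO charges, at B3LYP-D3(BJ)/def2-SVP. The two breaking bonds show C1-C5 with a bond order of 0.41 at the transition state and C9-C3 with a bond order of 0.36. The furan ring in the making has C1-C7 with a bond order of 1.26, C6-C9 with a bond order of 1.30 and C7-C6 with a bond order of 1.42. The departing unit has C3-C5 with a bond order of 2.49.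

What happens to the charges on that unit? Its two carbons carry -0.15 e on C3 at the reactant end of the path and -0.15 e on C5. Those two carbons then carry -0.19 e on C3 at the transition state and -0.21 e on C5.

How far has each breaking bond come at the saddle point? C1-C5 has made 57% of its change in bond order, and C9-C3 has made 63% of its change in bond order. The forecast that C1-C5 would be the longer and more advanced of the two does not hold. The two breaking bonds have made 60% of their change in bond order on average. The blind forecast that the transition state would be late holds: this is a late transition state.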